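Student: How high is the barrier when `C=C=N/N=N\[C-]=[NH2+]` closes to `C=C1N=NN=C1N`, and what does the saddle point look like?

Tutor: Let us begin where a forecaster began who saw only the two drawings and no number. The forecaster thought of a ring closure, with one end of an open chain adding to the other. It reasoned that the carbon bearing the formal negative charge would be strongly nucleophilic. The forecaster judged that the central carbon of the cumulated unit should be a very good place to take up that attack. It also argued that the two ends should already lie on the same side of the central nitrogen-nitrogen double bond, so that no isomerization would be needed beforehand. The forecaster assumed the chain would only have to bend for its ends to meet. From an open chain with separated charges and an uncharged ring the forecaster inferred that a great deal of energy would be released. The saddle point was therefore expected to be early, with the new bond still long. The barrier was expected to be small and to come from bending the chain.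

Now read the structures yourself, with the labels in `C=[C:7]=[N:4]/[N:1]=[N:6]\[C-:5]=[NH2+]>>C=[C:7]1[C:5](N)=[N:6][N:1]=[N:4]1`. C5 carries the formal negative charge and stands next to the positively charged nitrogen group. C7 is the middle carbon of the cumulated unit, joined to a terminal methylene end on one side and to N4 on the other. Between the two carbons runs the chain N4, N1, N6. One bond forms, C5-C7, and the product is a ring of five atoms with the methylene group outside it and an amino group on C5. In the drawings C7-N4 drops to a single bond, N1-N4 rises to a double bond, N1-N6 drops to a single bond, C5-N6 rises to a double bond, and the bond from C5 to the nitrogen outside the ring drops to a single bond.

The next question is the separation of the two carbons at the saddle point. The optimised structure has C5-C7 measuring 2.42 Å at the transition state, and the forecast of 2.25 Å for C5-C7 is 0.17 Å shorter than the calculated value. For reference, the closed ring shows C5-C7 measuring 1.48 Å at the product end of the path.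

A word on the conventions for what comes next: the charges are IAO charges and the bond orders are of Wiberg's kind, in the IAO basis, at B3LYP-D3(BJ)/def2-SVP. The new bond is described by a C5-C7 bond order of 0.20 at the transition state, and C5-C7 stands at 14% of its change in bond order. Around the chain the calculation finds a C7-N4 bond order of 1.84, an N1-N4 bond order of 1.17 and an N1-N6 bond order of 1.52. Along the path the bonds change in one stage. On the position of the saddle point along the path, the blind forecast that the transition state would be early holds: this is an early transition state.

That leaves the energies, and here energies are given in electronic energy at ωB97M-V/def2-TZVP//B3LYP-D3(BJ)/def2-SVP in the gas phase, unless something else is named, and a barrier is counted from the minimum at the reactant end of the path. The closure comes with a reaction energy in electronic energy between the minima at the two ends of the path at ωB97M-V/def2-TZVP//B3LYP-D3(BJ)/def2-SVP in the gas phase that comes to -68.0 kcal/mol. The climb to the saddle point is a 0.8 kcal/mol barrier in electronic energy above the minimum at the reactant end of the path at ωB97M-V/def2-TZVP//B3LYP-D3(BJ)/def2-SVP in the gas phase. The blind forecast of 9.0 kcal/mol for the barrier in electronic energy above the minimum at the reactant end of the path at ωB97M-V/def2-TZVP//B3LYP-D3(BJ)/def2-SVP in the gas phase lies 8.2 kcal/mol over the calculated value.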